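`C1CCC(/[CH:7]=[CH:4]\[CH2:1][O:9][C:8]#[N:5])C1>>C1CCC([C@@H:7]([N:5]=[C:8]=[O:9])[CH:4]=[CH2:1])C1`

`CC(=O)O/[CH:7]=[CH:4]\[CH2:1][O:9][C:8]#[N:5]>>CC(=O)O[C@H:7]([CH:4]=[CH2:1])[N:5]=[C:8]=[O:9]`

Read from left to right, both reactions drawn here are of one class: each is a [3,3]-sigmatropic rearrangement of an allylic cyanate or thiocyanate to an isocyanate or isothiocyanate.

What stays the same in both reactions is the stretch of six atoms that reacts: N5, C8, O9, C1, C4 and C7. In the cyclopentyl member and the acetoxy member alike, the methylene carbon C1 carries the cyanate oxygen O9, O9 is bonded to C8, and C8 is joined to N5 by a triple bond. C1 is also bonded to C4, and C4 is joined to C7 by a double bond. In each reaction N5-C7 forms and O9-C1 breaks, and the reacting atoms make up a ring of six atoms at the transition state. In the same step C1-C4 rises to a double bond, C4-C7 drops to a single bond, C8-O9 rises to a double bond, and the triple bond N5-C8 becomes a double bond. The one group that is changed sits on C7, an atom that gains a bond. In the cyclopentyl member it is a saturated five-membered carbon ring, attached through a ring carbon; in the acetoxy member it is an acetate unit, attached through its single-bonded oxygen. Each product is an isocyanate: N5, C8 and O9 form the isocyanate group, and C7, now a stereocentre, bears N5, a hydrogen, the changed group and the vinyl group made up of C4 and C1.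

Every barrier below is an electronic energy at B3LYP-D3(BJ)/def2-SVP; each structure is the one optimised in the gas phase, and the solvent model is laid on it by a single point; either member's barrier starts from the reactant at its lowest located minimum; a gap is called only where it is larger than 1.0 kcal/mol. In the gas phase, the cyclopentyl member has a barrier of 15.0 kcal/mol and the acetoxy member one of 14.3 kcal/mol: the two lie 0.7 kcal/mol apart, too close to call. The cyclopentyl member's barrier stands at 13.9 kcal/mol and the acetoxy member's at 12.8 kcal/mol in a conductor-like polarizable continuum model of toluene: the two lie 1.1 kcal/mol apart, and the acetoxy member has the lower barrier. The cyclopentyl member's barrier moves by -1.1 kcal/mol from the gas phase to the conductor-like model of toluene, the acetoxy member's by -1.5 kcal/mol; taken as the acetoxy member's barrier less the cyclopentyl member's, the gap is -0.7 kcal/mol in the gas phase and -1.1 kcal/mol in the conductor-like model of toluene, a move of 0.4 kcal/mol. For the 206 pairs counted in this class, which 148 reactions make up, the sizes of the moves have these medians: 0.6 kcal/mol for a barrier, 0.4 kcal/mol for a gap; for eight of ten gaps the move is 1.1 kcal/mol or less; among the 141 pairs with a called gap in the gas phase the order is the same in the conductor-like model of toluene for 137, the other way round for none and too close to call for 4; this pair is one of those counted. With a further pair of the class in view, the gap in the conductor-like model of toluene is estimated as the gap in the gas phase, plus or minus 1.1 kcal/mol in eight cases of ten; a barrier by itself moves by 0.6 kcal/mol in the median, more than a gap (0.4 kcal/mol) but less than twice as far; the 1.1 kcal/mol comes from the spread of the gaps' moves and holds nothing of the error of the continuum model. Worked on this pair: a move of 0.4 kcal/mol, within the 1.1 kcal/mol that eight of ten keep; the order of the two is too close to call in the gas phase and called in the conductor-like model of toluene, with the acetoxy member the lower.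

How often such an estimate holds was counted on some computed cases of the class; for further cases it may hold less often.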